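Draw the two reactions side by side and most of the picture is the same. Both start from `Cl[C:4]1=[CH:8][CH:5]=[CH:1]C1`, a five-membered ring with chlorine on C4, double bonds at C4-C8 and C5-C1, and a methylene carbon linking C1 back to C4. The partner is an aldehyde: `C[CH:2]=[O:9]` in the methyl member, `[O:9]=[CH:2]C(F)(F)F` in the trifluoromethyl member. Two bonds form, C4-C2 and C1-O9. C2-O9 drops to a single bond, as do C4-C8 and C5-C1, while C8-C5 rises to a double bond. At the transition state the reacting atoms form a ring of six atoms, exo in both members. The group that differs sits directly on C2, an atom that gains a bond, and its new neighbour there is the chlorine-bearing C4.

From these structures the forecaster reasoned that the decisive difference would sit on C2. It expected the methyl group to push electron density into the carbonyl, which would leave the aldehyde a reluctant partner. The forecaster thought the trifluoromethyl group would pull electron density strongly from C2, and it reasoned that the C4-C2 bond could then develop at less energetic cost. The forecaster expected the trifluoromethyl member to have the lower barrier, and it guessed a figure for the gap.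

What follows is electronic energy at ωB97M-V/def2-TZVP on geometries from B3LYP-D3(BJ)/def2-SVP in the gas phase wherever nothing else is named, with each barrier counted from the separated molecules. The blind forecast that the trifluoromethyl member would have the lower barrier holds: the barrier in electronic energy above the separated molecules at ωB97M-V/def2-TZVP//B3LYP-D3(BJ)/def2-SVP in the gas phase for the trifluoromethyl member, 16.5 kcal/mol, is lower than that for the methyl member, 22.8 kcal/mol. As for the size of the gap, the blind forecast of 7.0 kcal/mol for the gap by which the trifluoromethyl member would lie below the other, both barriers taken in electronic energy above the separated molecules at ωB97M-V/def2-TZVP//B3LYP-D3(BJ)/def2-SVP in the gas phase, came out 0.7 kcal/mol too large, which counts as a hit. The group on C2 is the whole change between the two reactions, and the barrier in electronic energy above the separated molecules at ωB97M-V/def2-TZVP//B3LYP-D3(BJ)/def2-SVP in the gas phase of the trifluoromethyl member lies 6.3 kcal/mol below that of the methyl member.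

What does each transition state look like? Charges are IAO charges and bond orders are Wiberg bond orders in the IAO basis, at B3LYP-D3(BJ)/def2-SVP. The transition state is central in both members. The place to start looking is C2, the atom that carries the group. On that atom, the charge on C2 at the transition state of the trifluoromethyl member, 0.09 e, is more negative than that at the transition state of the methyl member, 0.16 e. Around the two new bonds, C4-C2 and C1-O9, the two members are about the same in the mean share of their change in bond order that the two forming bonds have made, the charge on C4, the charge on C1, the charge on O9 and the synchronicity, all at the transition state.

The step ends at `C[C@@H:2]1[O:9][C@H:1]2[CH:5]=[CH:8][C@:4]1(Cl)C2` for the methyl member and at `FC(F)(F)[C@H:2]1[O:9][C@@H:1]2[CH:5]=[CH:8][C@@:4]1(Cl)C2` for the trifluoromethyl member, with chlorine still on C4 and a double bond at C8-C5. For that end point, the reaction energy in electronic energy between the separate, relaxed molecules of the two sides at ωB97M-V/def2-TZVP//B3LYP-D3(BJ)/def2-SVP in the gas phase for the methyl member, -11.7 kcal/mol, is higher than that for the trifluoromethyl member, -18.3 kcal/mol. The method behind the geometries gets the last word on the two barriers: the barrier in electronic energy above the separated molecules at B3LYP-D3(BJ)/def2-SVP in the gas phase for the methyl member, 18.7 kcal/mol, is higher than that for the trifluoromethyl member, 11.1 kcal/mol.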